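`C[N:2](O)[C:1](N)=O.C[CH2:9]C`

Which of the bonds C9-C1, H9-N2, C9-H9 and N2-C1 are made and which are broken in `C[N:2](O)[C:1](N)=O.C[CH2:9]C>>C[CH:9](C)[C:1](N)=O.C[NH:2]O`?

The bonds that change in this step: a carbon-carbon bond forms, a hydrogen-nitrogen bond forms, a carbon-hydrogen bond breaks and a carbon-nitrogen bond breaks; the members of its class, steps that start from two molecules, drawn from a public data set and recomputed here, share this pattern. The class takes in which changing bonds share an atom and leaves out all else in a structure; in size the members go up to 10 non-hydrogen atoms.

What are the two molecules? `C[N:2](O)[C:1](N)=O` is a urea carrying a methyl group and a hydroxyl group on one nitrogen, N2, which is also bonded to C1. C1 is the carbonyl carbon of the urea and bears the double-bonded oxygen and an amino group besides N2. `C[CH2:9]C` is propane: C9 is its central carbon, with two methyl groups and two hydrogens, one of them H9.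

Which atoms change partners? C9-H9 breaks and H9-N2 forms, so H9 moves from carbon to nitrogen. N2-C1 breaks and C9-C1 forms, so the carbonyl carbon C1 moves from N2 to C9.

What shape does the saddle point have? There the reacting atoms C1, N2, H9 and C9 form a ring of four atoms.

What is new in the products? `C[CH:9](C)[C:1](N)=O` is isobutyramide, with the new C9-C1 bond: C9 now bears C1 in place of H9. `C[NH:2]O` is a hydroxylamine with the new H9-N2 bond: N2 now bears the former H9 in place of C1.

On geometries from B3LYP-D3(BJ)/def2-SVP throughout: electronic energies in the gas phase, with barriers from the separated molecules.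

This step's barrier is 82.2 kcal/mol at B3LYP-D3(BJ)/def2-SVP and 87.6 kcal/mol at ωB97M-V/def2-TZVP: it moves by +5.4 kcal/mol. The class's own record, 130 steps computed alike: a median move of +4.6 kcal/mol, eight of ten from +3.1 kcal/mol to +6.4 kcal/mol: this step lies inside that span. For a next step computed alike expect the barrier at ωB97M-V/def2-TZVP within 1.8 kcal/mol of its barrier at B3LYP-D3(BJ)/def2-SVP plus the class's median: eight of ten or more of the counted steps lay inside. This step's own barriers, 82.2 kcal/mol at B3LYP-D3(BJ)/def2-SVP and 87.6 kcal/mol at ωB97M-V/def2-TZVP, differ by 5.4 kcal/mol; with the median added the sum reads 86.8 kcal/mol and misses by 0.8 kcal/mol: within the allowance. The 130 steps counted include this step.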